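`COC[C:4]1=[C:6](c2ccccc2)[O:1][C:10](=[O:9])[C:8]1=[O:2]`

O1-C10 and C10-C8 are the two bonds that have to break in `COC[C:4]1=[C:6](c2ccccc2)[O:1][C:10](=[O:9])[C:8]1=[O:2]>>COC[C:4]([C:6](c1ccccc1)=[O:1])=[C:8]=[O:2].[C-:10]#[O+:9]`, and none has to be made between atoms that start apart. As drawn, from left to right, this step is a loss of carbon monoxide from a furan-2,3-dione to an alpha-oxoketene.

What does the reactant consist of? `COC[C:4]1=[C:6](c2ccccc2)[O:1][C:10](=[O:9])[C:8]1=[O:2]` is a five-membered ring of C4, C6, O1, C10 and C8. C4-C6 is drawn as the double bond of the ring. O1 is the ring oxygen, joined to C6 and to C10. C10 and C8 are neighbouring carbonyl carbons: C10 bears O9, and C8 bears O2.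

What sits on the remaining ring atoms? C4 bears a methoxymethyl group, and C6 bears a phenyl group. Both groups stay attached through the reaction, and the bonds that tie them to the ring are absent from the list of changes.

What becomes of C10? It stands between O1 and C8, and both of those bonds break. It departs with O9 alone. C10-O9 becomes the triple bond of carbon monoxide, `[C-:10]#[O+:9]`, drawn with a formal negative charge on C10 and a formal positive charge on O9.

What becomes of the four ring atoms left behind? The ring is open, and O1, C6, C4, C8 and O2 form a chain. O1-C6 rises to a double bond, C4-C6 drops to a single bond, and C8-C4 rises to a double bond. C8-O2 is drawn double on both sides. In `COC[C:4](=[C:8]=[O:2])[C:6](=[O:1])c1ccccc1`, C8 bears two double bonds, one to C4 and one to O2, and C6 is a carbonyl carbon that bears the phenyl group.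

Geometries from B3LYP-D3(BJ)/def2-SVP; on them electronic energies in the gas phase, barriers from the reactant at its lowest located minimum.

At M06-2X/def2-TZVP this step's barrier is 32.7 kcal/mol, at ωB97M-V/def2-TZVP 31.6 kcal/mol: a move by -1.1 kcal/mol. The 219 steps of its class computed alike show -1.0 kcal/mol in the median for that change, eight of ten between -1.5 kcal/mol and -0.4 kcal/mol: this step lies inside that span. A next step of this class computed alike: its barrier at M06-2X/def2-TZVP plus the class's median, give or take 0.6 kcal/mol, is what to expect at ωB97M-V/def2-TZVP: it held in eight of ten or more of these steps. Tried on this step: 31.7 kcal/mol expected, 31.6 kcal/mol found at ωB97M-V/def2-TZVP: off by 0.1 kcal/mol, inside the allowance.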